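`C/[N:7]=[CH:4]/[C:2](C(F)F)=[N+:5]=[N-:6]`

The bond we have to make is N7-N6, and we have none to break outright. Let us write the change on the board with its labels: `C/[N:7]=[CH:4]/[C:2](C(F)F)=[N+:5]=[N-:6]>>C[n:7]1[cH:4][c:2](C(F)F)[n:5][n:6]1`. Now we read the left side, atom by atom. N7 carries the methyl group and is drawn double to C4. C4 carries a hydrogen and is joined to C2. C2 carries the difluoromethyl group and is drawn double to N5, the central atom of the diazo unit, with its formal plus charge. N6 stands at the end of that unit with the formal minus charge.

As drawn, from left to right, this step is a ring closure of an alpha-diazoimine to a 1,2,3-triazole.

These five atoms make an open chain with N7 and N6 at its two ends, so N7-N6 closes a ring. The right side holds a five-membered ring. Going round it we meet N7, C4, C2, N5 and N6 in turn. The methyl group stays on N7, the difluoromethyl group stays on C2, and the hydrogen stays on C4. On the right N7 is bonded to the methyl carbon, to C4 and to N6, and N5 stands between C2 and N6. Both formal charges of the diazo unit are gone from the drawing on the right. Besides the new bond we keep an eye on C4-C2, N7-C4 and N5-N6, which lie in that ring.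

Before we walk along the path, we fix our terms. The bond orders are of Wiberg's kind, in the IAO basis and the charges are IAO charges. What follows is electronic energy at B3LYP-D3(BJ)/def2-SVP in the gas phase wherever nothing else is named, with each barrier counted from the minimum at the reactant end of the path. The path has a single stage.

Our eyes go to N7-N6. 2% into the stretch of the path in which the bonds change, the electronic energy at B3LYP-D3(BJ)/def2-SVP in the gas phase stands at 4.9 kcal/mol above the minimum at the reactant end of the path; N7-N6 is 2.66 Å long (bond order 0.13).

Where does the transition state lie? The transition state comes at 29% of the stretch of the path in which the bonds change, and judged by how far the bond changes have come, the transition state is early.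

How high does the path stand there? The calculation finds a barrier in electronic energy above the minimum at the reactant end of the path at B3LYP-D3(BJ)/def2-SVP in the gas phase that comes to 6.3 kcal/mol. Beside it we write a barrier in electronic energy above the minimum at the reactant end of the path at ωB97M-V/def2-TZVP//B3LYP-D3(BJ)/def2-SVP in the gas phase that comes to 8.4 kcal/mol.

Back to N7-N6 and the ring it closes. 51% into the stretch of the path in which the bonds change, the electronic energy at B3LYP-D3(BJ)/def2-SVP in the gas phase stands at 4.9 kcal/mol above the minimum at the reactant end of the path; N7-N6 is 2.05 Å long (bond order 0.50).

The point at 51% of that stretch is not the path's end: its energy stands 28.9 kcal/mol above the minimum at the product end of the path. The step comes with a reaction energy in electronic energy between the minima at the two ends of the path at B3LYP-D3(BJ)/def2-SVP in the gas phase that comes to -24.0 kcal/mol.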